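Student: When someone quotes "the barrier" for this cycloaddition, which number do they mean?

Tutor: Start with the structures. The diene `[CH2:4]=[CH:2]/[CH:1]=[CH:9]/Cl` is a chain of four carbons, C9, C1, C2 and C4, and C9 carries a chlorine while C4 is a plain methylene end. The other molecule, `O=C1[CH:6]=[CH:3]C(=O)O1`, is a five-membered anhydride ring whose carbons C3 and C6 each sit next to a carbonyl group. In the step C4-C6 forms and C9-C3 forms. C2-C1 rises to a double bond, while C4-C2, C1-C9 and C6-C3 each drop to a single bond. The product is `O=C1OC(=O)[C@H]2CC=C[C@@H](Cl)[C@@H]12`, and the path treated is the endo one, with six reacting atoms in a ring at the transition state.

From the structures alone, the forecaster reasoned that the two carbonyl groups pull electron density away from C3 and C6. It reasoned that the chlorine on C9 would help the diene slightly, and that turning the chain into its reactive shape would cost a little. The climb was therefore expected to be on the low side for a cycloaddition. For the reaction energy, the forecaster argued that two pi bonds are exchanged for two sigma bonds, and it thought that fusing the rings should change this only slightly.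

Now a convention is needed: what follows is electronic energy at ωB97M-V/def2-TZVP on geometries from B3LYP-D3(BJ)/def2-SVP in the gas phase wherever nothing else is named, with each barrier counted from the separated molecules. The calculation finds a barrier in electronic energy above the separated molecules at ωB97M-V/def2-TZVP//B3LYP-D3(BJ)/def2-SVP in the gas phase that comes to 14.0 kcal/mol. On that number, the blind forecast of 15.0 kcal/mol for the barrier in electronic energy above the separated molecules at ωB97M-V/def2-TZVP//B3LYP-D3(BJ)/def2-SVP in the gas phase was 1.0 kcal/mol too high, which counts as a hit. As for the product side, the blind forecast of -34.0 kcal/mol for the reaction energy in electronic energy between the separate, relaxed molecules of the two sides at ωB97M-V/def2-TZVP//B3LYP-D3(BJ)/def2-SVP in the gas phase was 11.3 kcal/mol too high.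

That was one way of quoting it, and the same saddle point has other numbers. With vibrations in their ground state counted in, going from electronic energy to electronic energy with zero-point energy at B3LYP-D3(BJ)/def2-SVP in the gas phase raises the barrier, counted from the separated molecules, by 1.8 kcal/mol. One kind further, going from electronic energy to enthalpy at B3LYP-D3(BJ)/def2-SVP in the gas phase moves the barrier, counted from the separated molecules, by 0.9 kcal/mol, which counts as about the same.

For this step the computed result is then a barrier in free energy (harmonic, 1 atm) above the separated molecules at ωB97M-V/def2-TZVP//B3LYP-D3(BJ)/def2-SVP in the gas phase that comes to 28.9 kcal/mol. The free energy of activation is the difference in free energy between the transition state and the starting molecules, at a stated temperature and standard state, and it is the quantity that enters a rate expression.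

Treating the low modes after Grimme leads to a barrier in free energy (low modes after Grimme, 1 atm) above the separated molecules at ωB97M-V/def2-TZVP//B3LYP-D3(BJ)/def2-SVP in the gas phase that comes to 29.3 kcal/mol. Changing the standard state as well, one arrives at a barrier in free energy (low modes after Grimme, 1 M) above the separated molecules at ωB97M-V/def2-TZVP//B3LYP-D3(BJ)/def2-SVP in the gas phase that comes to 27.4 kcal/mol.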